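In `COC(=O)C[C:7](/[CH:2]=[N:3]/C)=[N+:1]=[N-:9]>>COC(=O)C[c:7]1[cH:2][n:3](C)[n:9][n:1]1`, which bonds have to be made and broken among N1, N9, N3, C2 and C7?

As drawn, from left to right, this step is a ring closure of an alpha-diazoimine to a 1,2,3-triazole.

One bond has to be made: N3-N9 forms, between the imine nitrogen N3 and the terminal nitrogen N9 of the diazo group. No bond breaks. Every link of the reactant is still present in the product. No bond of the ester group or of either methyl group changes.

What sits at these atoms in the reactant? C7 is the diazo carbon: it is double-bonded to N1, and N1 is double-bonded to N9. N1 carries the formal positive charge and N9 the formal negative charge. C7 also bears a methylene group that carries the methyl ester, and it is singly bonded to C2. C2 carries one hydrogen and is double-bonded to N3, and N3 bears a methyl group.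

How do the reacting atoms lie along the chain? They run N9, N1, C7, C2, N3, with N9 and N3 as the two ends. The new bond joins those ends, so a ring of five atoms closes. Three nitrogens and two carbons make up that ring.

What becomes of the other bonds? N3-C2 drops to a single bond, and so does C7-N1. C2-C7 gains double-bond character. N1-N9, the double bond of the diazo group as drawn, lies in the ring of the product.

What is new in the product? The triazole ring is new, and the formal charges are gone. N3 now bears its methyl group and two ring bonds, C2 its hydrogen, and C7 the methylene group with the ester, while N1 and N9 bear no substituent.

Counted from the reactant at its lowest located minimum: electronic energies, gas phase, geometries from B3LYP-D3(BJ)/def2-SVP throughout.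

9.6 kcal/mol at B3LYP/def2-SVP, 9.6 kcal/mol at B3LYP-D3(BJ)/def2-SVP: this step's barrier moves by 0.0 kcal/mol between the two.

Among the 65 steps of its class computed alike the median move is -0.6 kcal/mol; between -1.0 kcal/mol and +0.2 kcal/mol lie eight of ten: this step lies inside that span.

Add the class's median to a barrier at B3LYP/def2-SVP: in eight of ten or more of these steps the sum lay within 0.8 kcal/mol of the barrier at B3LYP-D3(BJ)/def2-SVP; on a next step of the class allow for as much.

For this step the sum is 9.0 kcal/mol and the barrier at B3LYP-D3(BJ)/def2-SVP 9.6 kcal/mol: 0.6 kcal/mol apart, within the allowance; with nothing added the two barriers lie 0.0 kcal/mol apart; this step is itself among the 65 steps counted.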